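The forecaster had the structures and the bonds that change in them; the calculated numbers stayed out of its sight. The reaction as drawn is `Fc1ccc([C:5]#[N+:8][CH2-:4])cc1.FC[C:2]#[CH:6]>>FC[C:2]1=[CH:6][C:5](c2ccc(F)cc2)=[N:8][CH2:4]1`.

As drawn, from left to right, this step is a 1,3-dipolar cycloaddition of a nitrile ylide to an alkyne.

What stands on each side of the arrow? Partner A is `[CH2-:4][N+:8]#[C:5]c1ccc(F)cc1`, which bears C4, C5 and N8, and partner B is `[CH:6]#[C:2]CF`, which bears C2 and C6. In partner A, C4 is a methylene end with a formal negative charge. It is bonded to N8, which has a formal positive charge and a triple bond to C5, and C5 bears the fluorinated benzene ring. In partner B, C2 and C6 share a triple bond. C2 bears the fluoromethyl group and C6 bears a hydrogen. C5-C6 and C4-C2 are the new bonds. The product holds a five-membered ring, with one double bond between C2 and C6 and another between C5 and N8.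

How high should the barrier be? The forecaster reasoned that partner A would have a high-lying occupied orbital concentrated on C4, which is probably the wrong end: in a nitrile ylide of this kind that orbital is usually largest on the nitrile carbon, C5. It expected that orbital to give electrons into the empty orbital of the alkyne. The fluoromethyl group on C2 was thought to lower that empty orbital, which would bring the barrier down. The aryl group on C5 was expected to spread some of the charge of partner A and raise the barrier slightly. The forecaster judged these two effects against each other and committed to one figure.

What should the forming bonds look like at the transition state? The forecaster took C4 for the nucleophilic end, probably mistakenly, since in such an ylide that is usually the nitrile carbon, and reasoned that C4 would lead the attack on the alkyne. It expected C4-C2 to be the shorter of the two forming bonds, with C5-C6 the longer one.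

Where on the path should the transition state lie? The forecaster reasoned that two pi bonds would be traded for two new single bonds, and that the step would release a great deal of energy. It concluded that the transition state would resemble the separated reactants and would be early.

Now the calculation takes over, beginning with the lengths. The optimised saddle point has C5-C6 measuring 2.41 Å at the transition state. The forecast of 2.60 Å for C5-C6 is 0.19 Å longer than the calculated value. The second forming bond appears in the same structure, with C4-C2 measuring 2.62 Å. The forecast of 2.28 Å for C4-C2 is 0.34 Å shorter than the calculated value. For comparison, the finished ring has C5-C6 measuring 1.48 Å at the product end of the path and C4-C2 measuring 1.51 Å.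

How far have the bonds come at the saddle point? The bond orders are of Wiberg's kind, in the IAO basis and the charges are IAO charges, at B3LYP-D3(BJ)/def2-SVP. The forming pair shows a C5-C6 bond order of 0.22 at the transition state and a C4-C2 bond order of 0.17. The bonds that were there from the start show a C6-C2 bond order of 2.65 and a C4-N8 bond order of 1.48. C5-C6 has covered 19% of the way to its product bond order, and C4-C2 has covered 16% of the way to its product bond order. The two forming bonds have made 17% of their change in bond order on average, with a synchronicity of 0.91 at the transition state. Along the path the bonds change in one stage, and along the path C5-C6 and C4-C2 change together. The blind forecast that the transition state would be early holds: this is an early transition state.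

That leaves the energies. The setting, unless another is named: electronic energy, M06-2X/def2-TZVP//B3LYP-D3(BJ)/def2-SVP, the gas phase, with a barrier measured from the separated molecules. Over the whole step the calculation arrives at a -94.2 kcal/mol reaction energy in electronic energy between the separate, relaxed molecules of the two sides at M06-2X/def2-TZVP//B3LYP-D3(BJ)/def2-SVP in the gas phase.

What does it cost to reach the saddle point? Each partner has to take on its saddle-point shape, and the electronic distortion energy of partner A at B3LYP-D3(BJ)/def2-SVP in the gas phase, 8.2 kcal/mol, is larger than that of partner B, 5.5 kcal/mol. The balance of cost and attraction comes next: the 8.2 kcal/mol of electronic energy to distort partner A, the 5.5 kcal/mol of electronic energy to distort partner B and the electronic interaction energy of -10.8 kcal/mol between them add up to the barrier of 2.9 kcal/mol in electronic energy above the separated molecules at B3LYP-D3(BJ)/def2-SVP in the gas phase.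

The barrier of the home setting remains, and the calculation puts it at a barrier of 6.2 kcal/mol in electronic energy above the separated molecules at M06-2X/def2-TZVP//B3LYP-D3(BJ)/def2-SVP in the gas phase. The blind forecast of 11.0 kcal/mol for the barrier in electronic energy above the separated molecules at M06-2X/def2-TZVP//B3LYP-D3(BJ)/def2-SVP in the gas phase lies 4.8 kcal/mol over the calculated value.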